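A: Take the reaction as drawn: `COC(=O)[C:7]#[C:5][CH2:4][O:3][CH:2]=[CH2:1]>>COC(=O)[C:7]([CH2:1][CH:2]=[O:3])=[C:5]=[CH2:4]`. Start with the groups. Oxygen O3 carries a vinyl group on one side, with C2 bonded to it and C1 as the terminal methylene, and a methylene carbon, C4, on the other.

B: And what stands on C4?

A: C4 is bonded to C5, and C5 is triple-bonded to C7. The methyl ester group stands on C7, the alkyne carbon at the end of the chain.

B: Which two atoms does the product join?

A: C1 and C7. In the product, C7 bears the ester group, C1 and a double bond to C5. C1 is now a methylene bonded to C2, and C2 with O3 makes up an aldehyde group. C4, C5 and C7 make up an allene, with C4 as its terminal methylene.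

B: Does the ester group take part in any of this?

A: C7 carries it through the step, and the bonds of the ester group stand as drawn on both sides.

B: Then what forms and what breaks?

A: C1-C7 forms and O3-C4 breaks: one new bond, one lost. The other four bonds change their order.

B: How are the two ends connected in the reactant?

A: Walk along the chain: C1, C2, O3, C4, C5, C7, six atoms. At the transition state these reacting atoms form a ring of six atoms, with C1-C7 forming and O3-C4 breaking in the same step.

B: How high is that saddle point?

A: Energies are electronic, at B3LYP-D3(BJ)/def2-SVP; the barrier is counted from the minimum at the reactant end of the path; each number in a solvent rests on single points at the gas-phase geometries and is set against the gas phase; 0.5 kcal/mol or less counts as about the same. The calculation finds a barrier of 25.5 kcal/mol in the gas phase.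

B: In the conductor-like model acetonitrile lowers the barrier by 0.2 kcal/mol and toluene lowers it by 0.1 kcal/mol: both count as about the same as in the gas phase.

A: In SMD acetonitrile lowers the barrier by 0.6 kcal/mol and toluene lowers it by 0.3 kcal/mol: the second counts as about the same as in the gas phase.

B: For each solvent the two continuum models, the conductor-like one and SMD, give barriers within 0.5 kcal/mol of each other.

A: The charges are IAO charges. The labelled atoms are the vinyl carbons C1 and C2, the oxygen O3, the methylene carbon C4 and the alkyne carbons C5 and C7; at them C1-C7 forms, O3-C4 breaks, C2-O3 rises to a double bond, C4-C5 rises to a double bond, C1-C2 drops to a single bond and the C5-C7 triple bond becomes a double bond.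

B: At the transition state the labelled atoms bear 0.13 e more charge, signs aside, than at the reactant end of the path.

A: Of every 100 steps computed alike whose labelled atoms bear over 0.10 e more charge, signs aside, at the transition state, acetonitrile in the conductor-like model lowers the barrier in 73, leaves it about the same in 20 and raises it in 7: this step is one of the 20 with about the same barrier; in SMD acetonitrile lowers this step's barrier.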